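`CO/[CH:4]=[CH:7]\[CH:8]=[CH2:3].O=C[CH:9]=[CH2:2]>>CO[C@@H:4]1[CH:7]=[CH:8][CH2:3][CH2:2][C@H:9]1C=O`

`CO/[CH:4]=[CH:7]\[CH:8]=[CH2:3].N#C[CH:9]=[CH2:2]>>CO[C@H:4]1[CH:7]=[CH:8][CH2:3][CH2:2][C@@H:9]1C#N`

One class holds both reactions shown: taken from left to right as drawn, either one is a Diels-Alder reaction.

The single change between the two drawings is the group on C9: a formyl group in the formyl member, a cyano group in the cyano member. On the left-hand side of each reaction stand two separate molecules. One is an open chain of four carbons, C3, C8, C7 and C4, with the double bonds C3-C8 and C7-C4 and a methoxy group on C4. The other holds the double bond C2-C9 and carries the changed group on C9. On the right-hand side of each reaction stands one molecule, with a six-membered ring made of C2, C3, C8, C7, C4 and C9. Two bonds are new there, and each joins the two molecules of the left-hand side: C3-C2 forms at one end of the chain and C4-C9 closes the ring at the other. C3-C8, C7-C4 and C2-C9 each drop to a single bond, and C8-C7 rises to a double bond. The formyl group and the cyano group each stand directly on C9, an atom whose bonds change, on both sides of the reaction. On the right-hand side, C9 is the ring carbon bonded to C4, the carbon with the methoxy group.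

Structures are not part of the comparison: reactants and products are those optimised at B3LYP-D3(BJ)/def2-SVP for both levels; both reaction energies are defined alike: the difference between the separate, relaxed molecules of the two sides, with the left-hand side subtracted; what is compared throughout is the electronic reaction energy in the gas phase; reaction energies are ranked with their signs, the more negative being the lower, and not ranked at 1.0 kcal/mol or less apart.

The reaction energies at M06-2X/def2-TZVP are -40.1 kcal/mol (the formyl member) and -43.0 kcal/mol (the cyano member), so that the cyano member lies 2.9 kcal/mol lower.

At ωB97M-V/def2-TZVP, -42.2 kcal/mol is computed as the reaction energy of the formyl member, -45.1 kcal/mol as that of the cyano member: the cyano member is lower in reaction energy by 2.9 kcal/mol.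

On paper, the cyano member's reaction forwards and the formyl member's backwards add up to an exchange, whose energy is the cyano member's reaction energy less the formyl member's.

Between M06-2X/def2-TZVP and ωB97M-V/def2-TZVP the shifts in reaction energy are -2.1 kcal/mol for the formyl member, -2.1 kcal/mol for the cyano member: the difference stays at -2.9 kcal/mol, the same to the tenth.

Within the class (3,579 counted pairs from 3,823 reactions), this change of level shifts a reaction energy by 2.6 kcal/mol and the difference within a pair by 0.2 kcal/mol, median sizes; in eight pairs out of ten the difference changes by at most 0.4 kcal/mol; a lower member is named at M06-2X/def2-TZVP in 2,149 pairs; at ωB97M-V/def2-TZVP that member stays lower in 2,058, gives way in none, and the call is too close in 91; this pair was itself counted.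

Looking ahead to the next pair of this class, estimate the difference at ωB97M-V/def2-TZVP by the one at M06-2X/def2-TZVP; eight times out of ten the two lie within 0.4 kcal/mol; of the 2,149 ranked pairs the ranking survives in 2,058; for a single reaction energy the median shift is 2.6 kcal/mol, two times the difference's 0.2 kcal/mol or more; the counts compare one setting with the other and give no verdict on either level.

In this pair the difference is the same to the tenth at both settings, within the rule's 0.4 kcal/mol; the cyano member stays the lower member, at M06-2X/def2-TZVP and at ωB97M-V/def2-TZVP.

How often such an estimate holds was counted on some computed cases of the class; for further cases it may hold less often.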